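Start with what sits on the reacting atoms. In `C[CH:1]=[N+:9]=[N-:4]` the carbon C1 carries a methyl group and one hydrogen, and it is bonded to N9, which is bonded in turn to the end nitrogen N4. In `N#CC[C:3]#[CH:2]` the alkyne end C2 carries one hydrogen, while C3 carries a methylene group with a cyano group on it. The product is `C[C@@H:1]1[N:9]=[N:4][CH:2]=[C:3]1CC#N`.

The step drawn here, read from left to right, is a 1,3-dipolar cycloaddition of a diazo compound to an alkyne.

Two new bonds form, C1-C3 and N4-C2. The product ring holds five atoms: C1, N9, N4, C2 and C3. C1-N9 drops to a single bond, and C2-C3 drops from a triple to a double bond. The methyl group stays on C1 and the side chain stays on C3.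

So how high is the pass between these two ends? From which point on the path is it counted? And how far does the figure move when the same structures go through other methods?

Unless something else is named, barriers are counted from the separated molecules and given in electronic energy, in the gas phase, at ωB97M-V/def2-TZVP//B3LYP-D3(BJ)/def2-SVP. For this saddle point the calculation gives a barrier of 12.0 kcal/mol above the separated molecules, in electronic energy at ωB97M-V/def2-TZVP//B3LYP-D3(BJ)/def2-SVP in the gas phase.

The two molecules also form a complex at the reactant end of the path, and that minimum is a starting point of its own. That start gives a barrier of 16.2 kcal/mol above the complex of the two partners, in electronic energy at ωB97M-V/def2-TZVP//B3LYP-D3(BJ)/def2-SVP in the gas phase.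

The same two starting points can also be compared with the method that produced the geometries. Counted from the complex of the two partners the barrier in electronic energy at B3LYP-D3(BJ)/def2-SVP in the gas phase is 5.6 kcal/mol higher than counted from the separated molecules. One caution: in a basis of this size each partner borrows the other's basis functions once the two are close, which lowers the complex and the transition state by a few kcal/mol against the separated molecules (basis-set superposition).

Now hold the structures still and change the method. Level after level on the same structures (the saddle point and the minima on both sides, from B3LYP-D3(BJ)/def2-SVP), the barrier in electronic energy above the separated molecules in the gas phase reads 8.9 kcal/mol at B3LYP-D3(BJ)/def2-SVP, 14.5 kcal/mol at B3LYP/6-31G(d), 11.2 kcal/mol at M06-2X/6-311+G(d,p), 13.2 kcal/mol at M06-2X/def2-TZVP and 12.0 kcal/mol at ωB97M-V/def2-TZVP.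

Three of these readings can be set one at a time against the method behind the geometries. In electronic energy in the gas phase, the change from B3LYP-D3(BJ)/def2-SVP to B3LYP/6-31G(d)//B3LYP-D3(BJ)/def2-SVP raises the barrier, counted from the separated molecules, by 5.6 kcal/mol. Next, in electronic energy in the gas phase, the change from B3LYP-D3(BJ)/def2-SVP to M06-2X/6-311+G(d,p)//B3LYP-D3(BJ)/def2-SVP raises the barrier, counted from the separated molecules, by 2.3 kcal/mol. Then, in electronic energy in the gas phase, the change from B3LYP-D3(BJ)/def2-SVP to M06-2X/def2-TZVP//B3LYP-D3(BJ)/def2-SVP raises the barrier, counted from the separated molecules, by 4.3 kcal/mol.

And where does the step lead?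

The step has a reaction energy that comes to -52.1 kcal/mol between the minima at the two ends of the path, in electronic energy at B3LYP-D3(BJ)/def2-SVP in the gas phase.

It also has a reaction energy that comes to -56.2 kcal/mol between the minima at the two ends of the path, in electronic energy at ωB97M-V/def2-TZVP//B3LYP-D3(BJ)/def2-SVP in the gas phase.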